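Which bonds have to be made and broken in `CC[C:9](=[O:5])[SiH3:3]>>CC[C:9][O:5][SiH3:3]`?

The step drawn here, read from left to right, is a 1,2-shift of silicon from carbon to oxygen in an acylsilane.

Si3-O5 forms and Si3-C9 breaks, and C9-O5 drops to a single bond. In the reactant C9 is a carbonyl carbon, double-bonded to O5, and it carries an ethyl group and a silyl group whose silicon, Si3, bears three hydrogens. O5 has no other partner there. Si3 and O5 are both bonded to C9 in the reactant. In the product O5 links Si3 to C9, and C9 has two bonds, one to the ethyl group and one to O5. Drawn neutral, that carbon is a carbene centre, and the product is a siloxycarbene.

The structures are the gas-phase ones throughout, and a solvent model is laid on them in single-point calculations; one level serves throughout, B3LYP-D3(BJ)/def2-SVP, and the energies are electronic; the zero of every barrier is the reactant at its lowest located minimum. From the gas phase to a conductor-like polarizable continuum model of toluene this step's barrier goes from 37.0 kcal/mol to 37.5 kcal/mol: a change of +0.5 kcal/mol. Across the 105 steps counted in this class, a median shift of +0.5 kcal/mol is found, and a span of +0.1 kcal/mol to +0.9 kcal/mol for eight of ten; this step, itself counted, lies within that span. When a further step of the class is taken up, to get the barrier in the conductor-like model of toluene, add 0.5 kcal/mol to the one in the gas phase; the margin on that is 0.4 kcal/mol (so far does the span reach from its median); the margin takes up the spread of the shift: how near a continuum model comes to a real solvent is another matter; with 0.4 kcal/mol of margin on 0.5 kcal/mol, eight cases of ten share the sign of the shift, while its size runs from +0.1 kcal/mol to +0.9 kcal/mol. For the step at hand, 37.0 kcal/mol plus 0.5 kcal/mol gives 37.5 kcal/mol, the very value computed in the conductor-like model of toluene, to the tenth; without the 0.5 kcal/mol of the rule the gap is 0.5 kcal/mol. This step's gas-phase barrier is better taken from ωB97M-V/def2-TZVP, which on the same geometries gives 29.7 kcal/mol.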